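A: Take the structures as drawn: `n1c(ccc(c1)OC)-n1nc(-c2ccccc2)c[c:8]1[O-:1].[CH3:3][Br:5]>>c1(-c2nn(-c3ncc(cc3)OC)[c:8]([O:1][CH3:3])c2)ccccc1.[Br-:5]`. O1 carries the negative charge and sits on the ring carbon C8. C8 has two ring neighbours: a carbon bearing one hydrogen and the nitrogen that carries the methoxy-bearing ring. C3 is a methyl carbon with Br5 as its one neighbour besides hydrogen.

B: Which bonds must change?

A: O1-C3 forms and C3-Br5 breaks. In the products O1 bears the methyl group and Br5 stands alone as bromide. The change drawn is a displacement of halide from an alkyl halide by an aryloxide.

B: What stays open, then? How high is the saddle point, and is one number enough to say it?

A: We fix the setting: gas-phase electronic energy, with barriers measured from the separated molecules, unless noted first. The structures and energies come from a neural network potential named OrbMol v2. The saddle point carries a barrier that comes to 5.1 kcal/mol above the separate molecules, in electronic energy. A single initial conformer lies behind the barrier.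

B: What happens to that number in free energy?

A: The saddle point there carries a barrier that comes to 17.2 kcal/mol above the separate molecules, in free energy (1 atm, 298 K, low modes treated after Grimme). In free energy, the barrier counted from the separated molecules lies 12.1 kcal/mol higher than in electronic energy.

B: What does the treatment of low modes do?

A: After Grimme, each vibration receives an entropy between that of a harmonic oscillator and that of a free rotor, the softer vibrations lying closer to the rotor, while zero-point energy and enthalpy stay harmonic.

B: Those two barriers share one zero. What does a second zero give?

A: The second zero gives a barrier that comes to 13.9 kcal/mol above the complex of both partners, in electronic energy. From the complex of the two partners the electronic barrier is 8.8 kcal/mol higher than from the separate molecules.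

B: And in free energy?

A: There the saddle point carries a barrier that comes to 16.3 kcal/mol above the partners' complex, in free energy. The potential mimics ωB97M-V with def2-TZVPD.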